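`CC(C)C[C:4]1=[CH:1][CH2:6][C:2](=O)[O:8][C@H:5]1C`

An isobutyl group sits on C4, one end of the ring double bond, and a methyl group sits on the neighbouring ring carbon C5, which also carries one hydrogen and is the one stereogenic centre of the molecule as drawn. C1, the other end of that double bond, bears one hydrogen. Next to it, C6 is a methylene carbon, joined to C2, the carbonyl carbon of the ester group. O8 is the ester's ring oxygen and links C2 to C5. The reactant `CC(C)CC1=CCC(=O)O[C@H]1C` is a six-membered ring of five carbon atoms and one oxygen atom. The whole change is written `CC(C)C[C:4]1=[CH:1][CH2:6][C:2](=O)[O:8][C@H:5]1C>>CC(C)C/[C:4]([CH:1]=[CH2:6])=[CH:5]\C.O=[C:2]=[O:8]`.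

Two ring bonds are lost in this step: C6-C2 breaks and C5-O8 breaks, and the ring comes apart at these two places. The other four changes are changes of bond order along the same atoms: C6-C1 rises to a double bond, C4-C5 rises to a double bond, O8-C2 rises to a double bond, and C1-C4 drops to a single bond. Two molecules come out of the step. C2 departs with O8 and its carbonyl oxygen as carbon dioxide, `O=C=O`. The other product is the open-chain diene `[CH2:6]=[CH:1]/[C:4](=[CH:5]/C)CC(C)C`, with C6, C1, C4 and C5 in a row. C6 is its unsubstituted methylene end, and C1 carries one hydrogen. The isobutyl group stays on C4, an inner carbon of the diene, and the methyl group stays on C5, the other end of the diene, which keeps its one hydrogen. The stereogenic centre of the reactant is gone in the product, where the stereochemistry lies in the double bond at C5, drawn with a defined geometry.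

This reaction's class has a card, which rests on 53 reactions of our own computing; each is, as drawn, a retro-hetero-Diels-Alder loss of carbon dioxide from a 3,6-dihydro-2-pyranone to a diene, and has a path that joins its two ends; all of them are computed here along the path that forms the new stereogenic double bond in the (E) form, and start from a 3,6-dihydro-2-pyranone with groups at position 6 and on the double bond. At ωB97M-V/def2-TZVP//B3LYP-D3(BJ)/def2-SVP in the gas phase, all energies are electronic; a barrier counts from the minimum at the reactant end of the path. From 36.3 kcal/mol to 50.2 kcal/mol run the middle eight tenths of the card's barriers; the median of all is 40.6 kcal/mol. With each member left out in turn, the median of the others misses its barrier by 4.9 kcal/mol on the mean and comes within two kcal/mol for 21% of them. Made without this reaction, the estimate is 40.7 kcal/mol. Its calculated barrier is 39.6 kcal/mol. Among the card's barriers this one lies inside the span that holds eight of ten. The estimate is 1.1 kcal/mol too high; this miss is smaller than the card's mean error, 4.9 kcal/mol. At the saddle point, for C6-C2 the card's middle eight tenths run from 1.69 Å to 1.81 Å, the card's estimate is 1.74 Å, the calculated length 1.73 Å; for C5-O8 the card's middle eight tenths run from 2.20 Å to 2.26 Å, the card's estimate is 2.24 Å, the calculated length 2.23 Å. As judged by how far its bonds have changed, the saddle point is central.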